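Before I think about any energy, I look at what sits where on the two partners. The ring `C[c:3]1nc[cH:7][n:4][n:9]1` has six members, three of them nitrogen. Its methyl group sits on C3, and C7 carries a hydrogen. C3 is bonded to N9, C7 is bonded to N4, and N4 and N9 are bonded to each other. The alkyne `CO[C:8]#[C:1]C` has a methoxy group on C8 and a methyl group on C1, so each end of the triple bond carries a different group.

The step as drawn is `C[c:3]1nc[cH:7][n:4][n:9]1.CO[C:8]#[C:1]C>>CO[c:8]1[c:3](C)nc[cH:7][c:1]1C.[N:4]#[N:9]`. Reading across the arrow, C3-C8 and C7-C1 are the two new bonds, while C3-N9 and N4-C7 are lost. N4 and N9 leave the ring as dinitrogen. The ring that remains has six members, one of them nitrogen, and the methoxy group stands beside the methyl group that came from the ring partner.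

The step drawn here, read from left to right, is a Diels-Alder reaction of a triazine or pyridazine with an alkyne in which dinitrogen leaves in the same kinetic step. From the saddle point the path followed at this level leads down to the aromatic ring and dinitrogen and passes the bicyclic adduct's geometry without stopping at a minimum.

The saddle point and the minima on both sides were optimised at B3LYP-D3(BJ)/def2-SVP in the gas phase. The levels B3LYP/6-31G(d) and M06-2X/6-31G(d) enter as single points on those same structures. Anyone planning this reaction from a paper has plain questions here. How much does the barrier change when the level changes? How high is it at each level? And what reaction energy goes with each one?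

For the numbers, what follows is electronic energy at B3LYP-D3(BJ)/def2-SVP in the gas phase wherever nothing else is named, with each barrier counted from the separated molecules. Take the changes of level before the barriers. In electronic energy in the gas phase, the change from B3LYP-D3(BJ)/def2-SVP to B3LYP/6-31G(d)//B3LYP-D3(BJ)/def2-SVP raises the barrier, counted from the separated molecules, by 9.1 kcal/mol. Now the second of the single-point levels. In electronic energy in the gas phase, the change from B3LYP-D3(BJ)/def2-SVP to M06-2X/6-31G(d)//B3LYP-D3(BJ)/def2-SVP raises the barrier, counted from the separated molecules, by 1.5 kcal/mol.

Next come the heights themselves, the figures I would write in my notebook. Level after level on the same structures (the saddle point and the minima on both sides, from B3LYP-D3(BJ)/def2-SVP), the barrier in electronic energy above the separated molecules in the gas phase reads 20.9 kcal/mol at B3LYP-D3(BJ)/def2-SVP, 30.0 kcal/mol at B3LYP/6-31G(d) and 22.4 kcal/mol at M06-2X/6-31G(d).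

The reaction energy covers the whole equation, from the two starting molecules to the new ring and dinitrogen. For that change the calculation has a reaction energy of -101.7 kcal/mol in electronic energy between the separate, relaxed molecules of the two sides at B3LYP-D3(BJ)/def2-SVP in the gas phase. The next entry in the notebook is a reaction energy of -97.4 kcal/mol in electronic energy between the separate, relaxed molecules of the two sides at B3LYP/6-31G(d)//B3LYP-D3(BJ)/def2-SVP in the gas phase. Beside it goes a reaction energy of -104.6 kcal/mol in electronic energy between the separate, relaxed molecules of the two sides at M06-2X/6-31G(d)//B3LYP-D3(BJ)/def2-SVP in the gas phase.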